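`[CH2:6]=[O+:3][O-:9].C[N:4](C)/[CH:1]=[CH:5]/C=O`

Start with what sits where. C1 carries the dimethylamino group through N4, and its alkene neighbour C5 carries the formyl group. In the other partner, C6 is a bare methylene end bonded to the central O3, and O9 is the terminal oxygen. The reaction as drawn: `[CH2:6]=[O+:3][O-:9].C[N:4](C)/[CH:1]=[CH:5]/C=O>>C[N:4](C)[C@@H:1]1[CH2:6][O:3][O:9][C@H:5]1C=O`. As drawn, from left to right, this step is a 1,3-dipolar cycloaddition of a carbonyl oxide to an alkene. The two new bonds are C6-C1 and O9-C5. C6-O3 and C1-C5, both drawn double, each drop to a single bond. The product ring holds five atoms: C1, C6, O3, O9 and C5.

What would one guess from the drawing alone? The forecaster mistakenly reasoned that the dimethylamino group makes C1 strongly nucleophilic and that the formyl group makes C5 the electrophilic end, when in fact these groups make C5 the nucleophilic end and C1 the electrophilic one. It thought C6 would take up electrons and O9 would supply them. On its reading of the alkene, such a push-pull pairing with a very reactive dipole should leave only a small barrier. The forecaster judged that this barrier would stay low but not vanish. For the overall energy change, the forecaster reasoned that trading two pi bonds for two new single bonds should release a great deal of energy. It expected the weak oxygen-oxygen bond of the product to offset only part of that gain. Lost conjugation between the amine, the alkene and the aldehyde should trim the gain further.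

Now the calculation. Unless something else is named, an energy here is an electronic energy at ωB97M-V/def2-TZVP on geometries from B3LYP-D3(BJ)/def2-SVP in the gas phase, and a barrier is counted from the separated molecules. The optimised transition state is endo in shape, with the formyl group s-cis to the reacting C1-C5 double bond. The bare electronic energy gives a barrier of 3.3 kcal/mol in electronic energy above the separated molecules at ωB97M-V/def2-TZVP//B3LYP-D3(BJ)/def2-SVP in the gas phase. On the height of this climb, the blind forecast of 5.0 kcal/mol for the barrier in electronic energy above the separated molecules at ωB97M-V/def2-TZVP//B3LYP-D3(BJ)/def2-SVP in the gas phase was 1.7 kcal/mol too high, which counts as a hit.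

Next, go through the kinds of energy one at a time. Zero-point energy brings a barrier of 5.0 kcal/mol in electronic energy with zero-point energy above the separated molecules at ωB97M-V/def2-TZVP//B3LYP-D3(BJ)/def2-SVP in the gas phase. Going from electronic energy to electronic energy with zero-point energy at B3LYP-D3(BJ)/def2-SVP in the gas phase raises the barrier, counted from the separated molecules, by 1.7 kcal/mol. Enthalpy comes next, with a barrier of 4.1 kcal/mol in enthalpy above the separated molecules at ωB97M-V/def2-TZVP//B3LYP-D3(BJ)/def2-SVP in the gas phase. The harmonic free energy then shows a barrier of 18.0 kcal/mol in free energy (harmonic, 1 atm) above the separated molecules at ωB97M-V/def2-TZVP//B3LYP-D3(BJ)/def2-SVP in the gas phase. Going from electronic energy to free energy (harmonic, 1 atm) at B3LYP-D3(BJ)/def2-SVP in the gas phase raises the barrier, counted from the separated molecules, by 14.7 kcal/mol.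

Note for later: the treatment of low modes after Grimme places each vibration's entropy between that of a harmonic oscillator and that of a free rotor, the softer the vibration the closer to the rotor, while zero-point energy and enthalpy stay harmonic. With that treatment the calculation has a barrier of 18.0 kcal/mol in free energy (low modes after Grimme, 1 atm) above the separated molecules at ωB97M-V/def2-TZVP//B3LYP-D3(BJ)/def2-SVP in the gas phase.

The standard state is the remaining change. The harmonic treatment there comes to a barrier of 16.1 kcal/mol in free energy (harmonic, 1 M) above the separated molecules at ωB97M-V/def2-TZVP//B3LYP-D3(BJ)/def2-SVP in the gas phase. The Grimme treatment there comes to a barrier of 16.1 kcal/mol in free energy (low modes after Grimme, 1 M) above the separated molecules at ωB97M-V/def2-TZVP//B3LYP-D3(BJ)/def2-SVP in the gas phase.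

Now, where the step leads. The path ends on a -42.9 kcal/mol reaction energy in electronic energy between the minima at the two ends of the path at ωB97M-V/def2-TZVP//B3LYP-D3(BJ)/def2-SVP in the gas phase. It also carries a -32.2 kcal/mol reaction energy in electronic energy between the minima at the two ends of the path at B3LYP-D3(BJ)/def2-SVP in the gas phase. The calculation further has a -56.6 kcal/mol reaction energy in electronic energy between the separate, relaxed molecules of the two sides at ωB97M-V/def2-TZVP//B3LYP-D3(BJ)/def2-SVP in the gas phase. The blind forecast of -50.0 kcal/mol for the reaction energy in electronic energy between the separate, relaxed molecules of the two sides at ωB97M-V/def2-TZVP//B3LYP-D3(BJ)/def2-SVP in the gas phase was 6.6 kcal/mol too high.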